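What happens in `[CH:6]#[N+:2][NH-:5].C[Si](C)(C)O[CH:9]=[CH2:1]>>C[Si](C)(C)O[C@H:9]1[CH:6]=[N:2][NH:5][CH2:1]1`, and how far does its barrier depend on the kind of calculation?

Two bonds have to be made, C6-C9 and N5-C1, and two multiple bonds each have to give up one of their bonds, C6-N2 and C9-C1. As drawn, from left to right, this step is a 1,3-dipolar cycloaddition of a nitrile imine to an alkene.

Let us take the molecules one at a time, reading off what is drawn. The nitrile imine is `[CH:6]#[N+:2][NH-:5]`, a chain of three heavy atoms: C6, N2 and N5. C6 carries one hydrogen and is triply bonded to N2. N2 bears the positive formal charge. N5 stands at the other end of the chain, with one hydrogen and the negative formal charge. Neither end of this chain has a substituent beyond its hydrogen.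

The alkene is `C[Si](C)(C)O[CH:9]=[CH2:1]`. C9 and C1 are joined by a double bond. C1 is a methylene end with two hydrogens. C9 carries one hydrogen and an oxygen, and that oxygen links on to the trimethylsilyl group. The oxygen and the silicon stand outside the bonds that change.

Now match the ends. C6 meets C9, the carbon that bears the oxygen, and N5 meets the methylene end C1. C9-C1 drops to a single bond, and C6-N2, triple in the reactant, is a double bond in the product. The product, `C[Si](C)(C)O[C@H:9]1[CH:6]=[N:2][NH:5][CH2:1]1`, holds a new five-membered ring of C9, C6, N2, N5 and C1, with no formal charges left. C9 now bears the trimethylsilyloxy group and one hydrogen, and it is drawn with a defined configuration. C6 keeps its hydrogen, and N5 keeps its hydrogen.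

Electronic energies in the gas phase, barriers from the separated molecules; both levels on geometries from B3LYP-D3(BJ)/def2-SVP. Between B3LYP-D3(BJ)/def2-SVP and ωB97M-V/def2-TZVP this step's barrier moves by +4.1 kcal/mol: from 6.9 kcal/mol to 11.0 kcal/mol. Its class, 173 steps computed alike, has a median of +3.7 kcal/mol for that change, with eight of ten from +3.0 kcal/mol to +5.3 kcal/mol: this step lies inside that span. In eight of ten or more of these steps the class's median, added to the barrier at B3LYP-D3(BJ)/def2-SVP, gave the barrier at ωB97M-V/def2-TZVP to within 1.6 kcal/mol: on a next step of the class computed alike allow for that much. For this step the sum is 10.6 kcal/mol and the barrier at ωB97M-V/def2-TZVP 11.0 kcal/mol: 0.4 kcal/mol apart, within the allowance; without the median added the miss is 4.1 kcal/mol; this step is one of the 173 steps counted.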